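`C[Si](C)(C)[C@H:5]1[CH:4]=[C:9](C(F)(F)F)[O:3]1>>C[Si](C)(C)/[CH:5]=[CH:4]/[C:9](C(F)(F)F)=[O:3]`

`N#C[C@@H:5]1[CH:4]=[C:9](C(F)(F)F)[O:3]1>>N#C/[CH:5]=[CH:4]/[C:9](C(F)(F)F)=[O:3]`

As drawn, from left to right, either reaction is a four-electron ring opening of a 2H-oxete.

The single change between the two structures is the group on C5, itself an atom of the bond that breaks: the trimethylsilyl member carries a trimethylsilyl group there, bonded through its silicon atom, and the cyano member carries a cyano group, bonded through its carbon atom. The rest of the two reactants is identical. Each is a four-membered ring running O3, C5, C4, C9 and back to O3, with a double bond between C4 and C9. C9 bears a trifluoromethyl group, C4 bears a hydrogen atom, and C5 bears a hydrogen atom and the varied group. In both reactions O3-C5 breaks, and no bond forms between atoms that were apart. C4-C5 rises to a double bond, C9-C4 drops to a single bond, and O3-C9 rises to a double bond. The products are open-chain trifluoromethyl ketones: C9 is the carbonyl carbon, O3 the carbonyl oxygen, and the C4-C5 double bond, drawn trans, bears the trimethylsilyl group in the one member and the cyano group in the other.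

The two barriers have the same kind of zero: the reactant at its lowest located minimum; at 1.0 kcal/mol or less a gap counts as too close to call; the barriers are given in electronic energy, all of them at B3LYP-D3(BJ)/def2-SVP; one set of geometries, from the gas phase, serves both media.

The barriers in the gas phase are 25.5 kcal/mol for the trimethylsilyl member and 21.9 kcal/mol for the cyano member: the cyano member has the lower barrier, by 3.6 kcal/mol.

In a conductor-like polarizable continuum model of acetonitrile one finds a barrier of 23.9 kcal/mol for the trimethylsilyl member and of 22.3 kcal/mol for the cyano member; between the two lies a gap of 1.6 kcal/mol, the cyano member being the lower.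

From the gas phase to the conductor-like model of acetonitrile the trimethylsilyl member's barrier moves by -1.6 kcal/mol and the cyano member's by +0.4 kcal/mol; with its sign, as the cyano member's barrier less the trimethylsilyl member's, the gap reads -3.6 kcal/mol and then -1.6 kcal/mol: a move of 2.0 kcal/mol.

Over 368 counted pairs, made of 264 reactions of this class, the sizes of the moves have these medians: 1.8 kcal/mol for a barrier, 0.4 kcal/mol for a gap; for eight of ten gaps the move is 0.9 kcal/mol or less; where the gap is called in the gas phase, in 296 pairs, the order holds in the conductor-like model of acetonitrile in 287, turns in none and is too close to call in 9; the count takes in this pair too.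

Turning to a further pair of the class, the gap in the conductor-like model of acetonitrile is usually found within 0.9 kcal/mol of the gap in the gas phase; the barriers themselves move at least twice as far: 1.8 kcal/mol in the median against 0.4 kcal/mol; none of these numbers says how accurate the continuum model is.

Worked on this pair: a move of 2.0 kcal/mol, beyond the allowance of 0.9 kcal/mol; and the order stands: the lower barrier is the cyano member's in the gas phase and in the conductor-like model of acetonitrile.

How often such an estimate holds was counted on some computed cases of the class; for further cases it may hold less often.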